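The bonds to make and break come first, and we read them off `Fc1cccc(-c2ccc[c:8]([N:6]=[N+:5]=[N-:3])[n:4]2)c1>>Fc1cccc(-c2ccc[c:8]3[n:6][n:5][n:3][n:4]23)c1`. N4-N3 forms, and it is the one new bond on the board. Nothing has to break outright. N3 is the end nitrogen of the azide chain, and N4 is the ring nitrogen next to C8, the carbon that carries the chain. C8-N6 gains double-bond character. The product carries a new five-membered ring, fused to the six-membered ring that held the azide. The fluorinated ring stands apart from all the bonds that change.

As drawn, from left to right, this step is an azide-tetrazole ring closure.

We locate the saddle point and the minima on both sides at B3LYP-D3(BJ)/def2-SVP, and every other level is a single point on those geometries. So we have some questions for the board. How high is the barrier at the geometry's own level? What does each of the other levels give for this one saddle point? And how far does each of them stand from the geometry's own level?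

For the energies, what follows is electronic energy at B3LYP-D3(BJ)/def2-SVP in the gas phase wherever nothing else is named, with each barrier counted from the reactant at its lowest located minimum. The calculation has a barrier of 20.9 kcal/mol in electronic energy above the reactant at its lowest located minimum at B3LYP-D3(BJ)/def2-SVP in the gas phase. We change the basis set alone and arrive at a barrier of 20.3 kcal/mol in electronic energy above the reactant at its lowest located minimum at B3LYP-D3(BJ)/def2-TZVP//B3LYP-D3(BJ)/def2-SVP in the gas phase. Now we change the functional on that basis set, and we find a barrier of 19.8 kcal/mol in electronic energy above the reactant at its lowest located minimum at PBE0-D3(BJ)/def2-TZVP//B3LYP-D3(BJ)/def2-SVP in the gas phase. A third functional on that basis set comes to a barrier of 23.4 kcal/mol in electronic energy above the reactant at its lowest located minimum at M06-2X/def2-TZVP//B3LYP-D3(BJ)/def2-SVP in the gas phase. The last level on our board has a functional and a basis set of its own, and there we read a barrier of 20.8 kcal/mol in electronic energy above the reactant at its lowest located minimum at ωB97X-D/6-311+G(d,p)//B3LYP-D3(BJ)/def2-SVP in the gas phase.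

Now the reaction energies, in the same order. We start from a 3.5 kcal/mol reaction energy in electronic energy between the separate, relaxed molecules of the two sides at B3LYP-D3(BJ)/def2-SVP in the gas phase. With the basis set changed, we have a 3.1 kcal/mol reaction energy in electronic energy between the separate, relaxed molecules of the two sides at B3LYP-D3(BJ)/def2-TZVP//B3LYP-D3(BJ)/def2-SVP in the gas phase. The next level gives a -2.4 kcal/mol reaction energy in electronic energy between the separate, relaxed molecules of the two sides at PBE0-D3(BJ)/def2-TZVP//B3LYP-D3(BJ)/def2-SVP in the gas phase. After it stands a -0.2 kcal/mol reaction energy in electronic energy between the separate, relaxed molecules of the two sides at M06-2X/def2-TZVP//B3LYP-D3(BJ)/def2-SVP in the gas phase. The last level gives a -1.6 kcal/mol reaction energy in electronic energy between the separate, relaxed molecules of the two sides at ωB97X-D/6-311+G(d,p)//B3LYP-D3(BJ)/def2-SVP in the gas phase.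

That leaves the shifts in the barrier, and we keep to the same order. Taking the basis set change first, set against B3LYP-D3(BJ)/def2-SVP, B3LYP-D3(BJ)/def2-TZVP//B3LYP-D3(BJ)/def2-SVP moves the barrier, counted from the reactant at its lowest located minimum, by 0.7 kcal/mol, which counts as about the same, both in electronic energy in the gas phase. Turning to the next level, set against B3LYP-D3(BJ)/def2-SVP, PBE0-D3(BJ)/def2-TZVP//B3LYP-D3(BJ)/def2-SVP lowers the barrier, counted from the reactant at its lowest located minimum, by 1.1 kcal/mol, both in electronic energy in the gas phase. For the third functional, set against B3LYP-D3(BJ)/def2-SVP, M06-2X/def2-TZVP//B3LYP-D3(BJ)/def2-SVP raises the barrier, counted from the reactant at its lowest located minimum, by 2.5 kcal/mol, both in electronic energy in the gas phase. And for the last level on the board, set against B3LYP-D3(BJ)/def2-SVP, ωB97X-D/6-311+G(d,p)//B3LYP-D3(BJ)/def2-SVP moves the barrier, counted from the reactant at its lowest located minimum, by 0.1 kcal/mol, which counts as about the same, both in electronic energy in the gas phase.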